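I start with what the drawing hands me. On the left stands `Fc1cccc(/[CH:4]=[S+:9]/[O-:1])c1`: C4 carries a fluorophenyl ring and one hydrogen and is double-bonded to S9, and S9 holds O1, with a formal plus charge on S9 and a formal minus charge on O1. Its partner is `CS[CH:2]=[CH2:7]`: a methylthio group sits on C2, and the other alkene carbon, C7, is a bare methylene end. On the right stands `CS[C@@H:2]1[O:1][S:9][C@H:4](c2cccc(F)c2)[CH2:7]1`, a five-membered ring made of O1, S9, C4, C7 and C2. C2 now holds both the methylthio group and O1, while C4 keeps the fluorophenyl ring. Two bonds form, C4-C7 and O1-C2, in the same step. C4-S9 drops to a single bond, and C7-C2 drops to a single bond as well.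

The step drawn here, read from left to right, is a 1,3-dipolar cycloaddition of a sulfine (a thiocarbonyl oxide) to an alkene.

The transition state in the calculation is endo, and its reacting atoms form a ring of five. Two plain questions come to mind before I would plan anything around this step. How high is the climb from the two molecules to that saddle point? And how many figures can one saddle point carry, depending on the kind of energy I choose to quote?

Barriers are counted from the separated molecules; unless something else is named they are given in electronic energy, in the gas phase, at ωB97M-V/def2-TZVP//B3LYP-D3(BJ)/def2-SVP. On that footing the calculation gives this step an 8.9 kcal/mol barrier in electronic energy above the separated molecules at ωB97M-V/def2-TZVP//B3LYP-D3(BJ)/def2-SVP in the gas phase.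

Now I go through the kinds of energy one at a time. With zero-point energy counted in, the step stands at a 10.8 kcal/mol barrier in electronic energy with zero-point energy above the separated molecules at ωB97M-V/def2-TZVP//B3LYP-D3(BJ)/def2-SVP in the gas phase. The next kind along is enthalpy, which gives a 9.9 kcal/mol barrier in enthalpy above the separated molecules at ωB97M-V/def2-TZVP//B3LYP-D3(BJ)/def2-SVP in the gas phase. Free energy comes after that, and here the figure is a 24.8 kcal/mol barrier in free energy (harmonic, 1 atm) above the separated molecules at ωB97M-V/def2-TZVP//B3LYP-D3(BJ)/def2-SVP in the gas phase. For that same move, going from electronic energy to free energy (harmonic, 1 atm) at B3LYP-D3(BJ)/def2-SVP in the gas phase raises the barrier, counted from the separated molecules, by 15.9 kcal/mol.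

The soft vibrations get a treatment of their own: the method after Grimme places each vibration's entropy between that of a harmonic oscillator and that of a free rotor, nearer the rotor the softer the vibration, while zero-point energy and enthalpy stay harmonic. With that treatment the saddle point stands at a 25.2 kcal/mol barrier in free energy (low modes after Grimme, 1 atm) above the separated molecules at ωB97M-V/def2-TZVP//B3LYP-D3(BJ)/def2-SVP in the gas phase.

The last choice on my list is the standard state. The harmonic treatment on the new standard state gives a 22.9 kcal/mol barrier in free energy (harmonic, 1 M) above the separated molecules at ωB97M-V/def2-TZVP//B3LYP-D3(BJ)/def2-SVP in the gas phase. Low modes after Grimme on that standard state give a 23.3 kcal/mol barrier in free energy (low modes after Grimme, 1 M) above the separated molecules at ωB97M-V/def2-TZVP//B3LYP-D3(BJ)/def2-SVP in the gas phase.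

That leaves the place where the step leads, the finished ring. The ring closure has a -32.2 kcal/mol reaction energy in electronic energy between the minima at the two ends of the path at B3LYP-D3(BJ)/def2-SVP in the gas phase. The same closure carries a -30.1 kcal/mol reaction energy in electronic energy between the minima at the two ends of the path at ωB97M-V/def2-TZVP//B3LYP-D3(BJ)/def2-SVP in the gas phase.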